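`CN1[CH2:8][CH:5]=[CH:7][CH2:9]1>>Cn1[cH:8][cH:5][cH:7][cH:9]1.[H][H]`

`COc1ccc([C:7]2=[CH:5][CH2:8]N(C)[CH2:9]2)cc1>>COc1ccc(-[c:7]2[cH:5][cH:8]n(C)[cH:9]2)cc1.[H][H]`

Taken from left to right as drawn, the one reaction is a loss of dihydrogen from a five-membered ring (a 1,4-elimination across the ring) and so is the other.

A single group separates the two structures: C7 carries a hydrogen atom in the hydrogen member and a 4-methoxyphenyl group in the 4-methoxyphenyl member. The left-hand side of each reaction is one molecule, a five-membered ring of one nitrogen and four carbons, with a methyl group on the nitrogen and one carbon-carbon double bond. The right-hand side of each reaction holds two molecules: that ring, now drawn with two carbon-carbon double bonds, and dihydrogen. C8 and C9 are the two ring carbons bonded to the nitrogen. In both members the bonds H8-C8 and C9-H9 are gone on the right-hand side, and H8-H9 is a new bond. C5-C7 drops to a single bond, while C8-C5 and C7-C9 each rise to a double bond. On both sides of the reaction, the 4-methoxyphenyl group sits on C7, an atom of the bonds C5-C7 and C7-C9. This position is next to C9, the carbon of the C9-H9 bond, and two bonds away from C8, the carbon of the H8-C8 bond.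

Right-hand side less left-hand side, taken between the separate, relaxed molecules of the two sides: that is either member's reaction energy; only the level changes; the reaction energies stay electronic and in the gas phase; lower means more negative or less positive, and a lower member is named only where the two differ by more than 1.0 kcal/mol; the structures of reactants and products were optimised once, at B3LYP-D3(BJ)/def2-SVP, and both levels use them. The reaction energies at B3LYP-D3(BJ)/def2-SVP are 3.6 kcal/mol (the hydrogen member) and 5.6 kcal/mol (the 4-methoxyphenyl member); the hydrogen member's reaction energy is the lower of the two, by 2.0 kcal/mol. At ωB97M-V/def2-TZVP the hydrogen member shows a reaction energy of 5.3 kcal/mol, the 4-methoxyphenyl member one of 7.1 kcal/mol: a difference of 1.8 kcal/mol, and the hydrogen member lies lower. The difference, the 4-methoxyphenyl member's reaction energy less the hydrogen member's, is itself a reaction energy: that of a formal exchange, the 4-methoxyphenyl member's reaction run forwards and the hydrogen member's run backwards. The step from B3LYP-D3(BJ)/def2-SVP to ωB97M-V/def2-TZVP changes the reaction energy of the hydrogen member by +1.7 kcal/mol and that of the 4-methoxyphenyl member by +1.5 kcal/mol; the difference reads +2.0 kcal/mol at B3LYP-D3(BJ)/def2-SVP and +1.8 kcal/mol at ωB97M-V/def2-TZVP and so changes by 0.2 kcal/mol. The count for this class covers 213 pairs built from 178 reactions: 0.1 kcal/mol is the median size of a difference's change, 1.5 kcal/mol that of a reaction energy's shift; in eight pairs out of ten the change is 0.3 kcal/mol or less; a lower member can be named at B3LYP-D3(BJ)/def2-SVP in 88 pairs: at ωB97M-V/def2-TZVP the same member is lower in 83, the other in none, and the call is too close in 5; this pair was itself counted. Looking ahead to the next pair of this class, no correction is applied: the difference at B3LYP-D3(BJ)/def2-SVP is taken over at ωB97M-V/def2-TZVP, and eight times out of ten that misses by 0.3 kcal/mol or less; the lower member stays the lower in 83 of 88 pairs that can be ranked; for a single reaction energy the median shift is 1.5 kcal/mol, two times the difference's 0.1 kcal/mol or more; what is measured is the change of level, not the error of either level. Carried over unchanged, this pair's difference would be off by 0.2 kcal/mol, within the 0.3 kcal/mol allowed; at B3LYP-D3(BJ)/def2-SVP as at ωB97M-V/def2-TZVP, the lower reaction energy belongs to the hydrogen member.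

How often such an estimate holds was counted on some computed cases of the class; for further cases it may hold less often.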